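Notes to self on this step: `c1(onc(C)c1/[CH:3]=[CH:1]/C(=O)/C=C/c1c(C)onc1C)C.[cH:5]1[cH:2]o[cH:7][cH:9]1>>c1(c(c(no1)C)/C=C/C([C@@H:1]1[C@@H:3](c2c(onc2C)C)[C@@H:7]2O[C@H:2]1[CH:5]=[CH:9]2)=O)C`.

The forecaster's first thought on seeing the structures was that the furan would act as the four-carbon partner through C2 and C7. It pictured one alkene arm of the dienone, C1 and C3, as the two-carbon partner. The forecaster thought the step would be concerted but uneven. The forecaster reasoned that the ketone would polarise that alkene and make C3 the electrophilic end. It judged that C1 would be the less electrophilic carbon. The forecaster reasoned that electron flow from the furan should then build C3-C7 ahead of C1-C2.

Next the forecaster argued that the isoxazole ring on C3 would work against this in part. It reasoned that the ring should donate into the enone and weaken the electrophilicity of C3. The two flanking methyl groups should also impede the approach of the furan to that carbon. The forecaster concluded that the gap between the two bonds would be smaller than in a simple vinyl ketone, with C3-C7 still the shorter bond at the transition state.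

For the barrier, the forecaster reasoned that the furan would give up the stabilisation of its ring. It expected the disubstituted alkene to add to the cost. It thought that conjugation among the alkene, the ketone and the heteroaryl ring would also be lost at the saddle point. The forecaster judged that the alkene would be only moderately activated because the isoxazole would donate into it and the second vinyl arm would share the acceptor power of the carbonyl. It expected contacts between the partners in the reactant minimum to be only partly retained at the transition state, which should add further cost.

The drawing shows a Diels-Alder reaction. The source of both energies and geometries is a neural network potential, OrbMol v2. The potential aims to copy ωB97M-V with def2-TZVPD. A small network taught on like steps at the potential's target DFT level corrected geometries and energies alike. One convention for the energies: the measure is gas-phase electronic energy, from the two partners' complex.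

How high is the step? The computation yields a 31.3 kcal/mol barrier. The blind forecast of 25.0 kcal/mol for the barrier turned out 6.3 kcal/mol too low. The other energy to note is a reaction energy that comes to -0.6 kcal/mol from one end of the path to the other. Only one starting arrangement and conformer of the partners was followed.

Now the bonds. In the drawn product C3-C7 and C1-C2 are new bonds, C3-C1, C7-C9 and C5-C2 each drop to a single bond, and C9-C5 becomes a double bond. Bond orders (Wiberg) and charges were computed with GFN2-xTB. The saddle point shows a C3-C7 bond order of 0.37 at the transition state and a C1-C2 bond order of 0.35. The old alkene bond comes in with a C3-C1 bond order of 1.39. Within the furan ring the computed structure has a C7-C9 bond order of 1.30, a C9-C5 bond order of 1.55 and a C5-C2 bond order of 1.31.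

Then the distances. For the bond on C3 the computation shows C3-C7 measuring 1.56 Å at the end of the path and a C3-C7 distance of 2.11 Å at the saddle point. The forecast of 2.08 Å for C3-C7 turned out 0.03 Å too short. For the bond on C1 the figures are a C1-C2 distance of 1.57 Å at the path's product end and a C1-C2 distance of 2.11 Å in the transition structure. The guess of 2.40 Å for C1-C2 was 0.29 Å too long. The carbonyl group on the alkene lies away from the diene (exo), and the other approach is not told here.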